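Picture what the forecaster had on the desk: the two drawn structures, the list of bonds that change, and the question. What was missing? Every number of the calculation.

You can read the structures yourself. The reactant `[cH:7]1[cH:9][cH:1][n:6]([CH3:2])[cH:5]1` is a five-membered ring with a methyl group, C2, on the ring nitrogen N6. The product `[CH:7]1=[CH:9][C@H:1]([CH3:2])[N:6]=[CH:5]1` has the same ring atoms, but the methyl group now stands on C1, the ring carbon next to N6. Between the two pictures C2-N6 breaks and C2-C1 forms. C2, N6 and C1 are the reacting atoms, and they make a ring of three atoms at the saddle point.

How did the forecaster get from there to a barrier? The forecaster pictured a bridged arrangement in which the methyl carbon would be partly bound to both N6 and C1. The forecaster reasoned that a neutral, closed-shell molecule has no low-lying empty orbital to take up the migrating group, so the three-centre bonding should be poor. It reasoned further that the ring would have to give up its cyclic stabilisation as C1 pyramidalises. The forecaster concluded that both costs should push the barrier very high.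

And the geometry? The forecaster expected both partial bonds to be stretched beyond ordinary single bonds. It thought that the methyl group would still lean toward the nitrogen, so the forming bond should be a little longer than the breaking one. The forecaster judged the bridge to be close to symmetric, so it expected a central transition state.

Now the calculation, geometry to begin with. In the calculation you find C2-N6 at 1.44 Å in the reactant as the data set optimised it and C2-C1 at 1.52 Å in the product as the data set optimised it. The saddle point shows lengths of 1.93 Å for C2-C1 and 1.88 Å for C2-N6 at the transition state.

How much bonding is left in those two contacts? A word on terms: by bond order is meant the Wiberg bond order in the IAO basis, by charge the IAO charge, at B3LYP-D3(BJ)/def2-SVP on the data set's geometries. The calculation gives C2-C1 with a bond order of 0.45 at the transition state and C2-N6 with a bond order of 0.47. On how far each has come: C2-C1 has made 45% of its change in bond order, and C2-N6 has made 54% of its change in bond order. The calculation also gives a synchronicity of 0.91 at the transition state.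

What about the rest of the ring? At the saddle point the calculation gives N6-C5 with a bond order of 1.39 at the transition state, C9-C1 with a bond order of 1.37 and C7-C9 with a bond order of 1.44. The nitrogen carries, by the calculation, -0.06 e on N6 in the reactant as the data set optimised it and -0.24 e on N6 at the transition state.

Now you need energies, and a convention for them: energies are given in electronic energy at ωB97X-D3/def2-TZVP in the gas phase, unless something else is named, and a barrier is counted from the reactant as the data set optimised it. The energies at ωB97X-D3/def2-TZVP are those of the data set of Grambow, Pattanaik and Green; the set checked that the motion of the imaginary mode fits the bonds that change and reports no path followed down from the saddle point; bond orders, charges and any energy named at B3LYP-D3(BJ)/def2-SVP are ours, on the data set's geometries. How high is the climb? The calculation gives a 64.6 kcal/mol barrier in electronic energy at ωB97X-D3/def2-TZVP in the gas phase (above the reactant as the data set optimised it). For the two sides it gives a reaction energy of 10.8 kcal/mol in electronic energy at ωB97X-D3/def2-TZVP in the gas phase (between the two sides as the data set optimised them). For the way back it gives a reverse barrier of 53.8 kcal/mol in electronic energy at ωB97X-D3/def2-TZVP in the gas phase (above the product as the data set optimised it).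

That leaves the verdicts, one guess at a time. On the barrier: the blind forecast of 64.0 kcal/mol for the barrier in electronic energy at ωB97X-D3/def2-TZVP in the gas phase (above the reactant as the data set optimised it) came out 0.6 kcal/mol too low, which counts as a hit. On the forming bond: the blind forecast of 2.03 Å for C2-C1 at the transition state came out 0.10 Å too long, which counts as a hit. On the breaking bond: the forecast of 1.97 Å for C2-N6 came out 0.09 Å too long, which counts as a hit. On the look of the saddle point: the blind forecast that the transition state would be central holds: the transition state is central.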